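Which way round does this vinyl azide add across the alkene, and how high is the barrier each way?

Let us begin with what the drawings tell us, since that needs no computer at all. The azide `C=C[N:3]=[N+:7]=[N-:9]` carries a vinyl group on N3, the chain of nitrogens runs N3, N7, N9, and N9 is the bare terminal nitrogen. The alkene `C[C:4](C1CCC1)=[CH2:6]` has two different ends: C4 bears a methyl group and a cyclobutyl ring, and C6 is a plain methylene end. Each end of the azide has to bond to one end of the alkene, and there are two ways to pair them.

One pairing joins N3 to C4 and N9 to C6, which puts the substituted carbon at the substituted nitrogen: `C=C[N:3]=[N+:7]=[N-:9].C[C:4](C1CCC1)=[CH2:6]>>C=C[N:3]1[N:7]=[N:9][CH2:6][C@@:4]1(C)C1CCC1`. The other pairing joins N3 to C6 and N9 to C4, which puts the substituted carbon at the terminal nitrogen: `C=C[N:3]=[N+:7]=[N-:9].C[C:4](C1CCC1)=[CH2:6]>>C=C[N:3]1[N:7]=[N:9][C@:4](C)(C2CCC2)[CH2:6]1`. Read the two schemes side by side, and you will see that the same atoms react and only the pairing differs. Two bonds form on each path. Each product is a ring of five atoms, three nitrogens and two carbons. In both products, N3-N7 drops to a single bond, and so does C4-C6. The vinyl group, the methyl group and the cyclobutyl ring are carried through unchanged. In the first product C4 sits beside the vinyl-bearing N3, and in the second product C4 sits beside N9.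

Now, what would one expect from the structures alone? A forecaster was given this same fork. The forecaster mistook N9 for the nucleophilic end of the azide and N3 for its electrophilic end, whereas in an azide the substituted nitrogen is the nucleophilic end and the terminal nitrogen is the electrophilic one. The forecaster expected that the alkene would behave as an electron-rich partner with its occupied frontier orbital polarized toward C6. It reasoned that any positive character should sit best at C4 with its methyl and cyclobutyl groups. The forecaster reasoned that N9 meeting C6 and N3 meeting C4 would suit both partners. The forecaster thought that the reverse pairing would fight the bias of the alkene. The forecaster expected that the substituted carbon at substituted nitrogen path would have the lower barrier, and it judged that these electronic effects should set the gap.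

Unless something else is named, barriers are counted from the separated molecules and given in electronic energy, in the gas phase, at ωB97M-V/def2-TZVP//B3LYP-D3(BJ)/def2-SVP. On the ordering of the two barriers, the blind forecast that the substituted carbon at substituted nitrogen path would have the lower barrier holds: the barrier in electronic energy above the separated molecules at ωB97M-V/def2-TZVP//B3LYP-D3(BJ)/def2-SVP in the gas phase on the substituted carbon at substituted nitrogen path, 19.7 kcal/mol, is lower than that on the substituted carbon at terminal nitrogen path, 21.4 kcal/mol. The blind forecast of 2.0 kcal/mol for the gap by which the substituted carbon at substituted nitrogen path would lie below the other, both barriers taken in electronic energy above the separated molecules at ωB97M-V/def2-TZVP//B3LYP-D3(BJ)/def2-SVP in the gas phase, came out 0.3 kcal/mol too large, which counts as a hit.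

Here is the comparison stated for the two paths as rivals. The substituted carbon at substituted nitrogen path is favoured over the substituted carbon at terminal nitrogen path, of the paths computed. In the calculation, the barrier in electronic energy above the separated molecules at ωB97M-V/def2-TZVP//B3LYP-D3(BJ)/def2-SVP in the gas phase of the substituted carbon at substituted nitrogen path lies 1.7 kcal/mol below that of the substituted carbon at terminal nitrogen path.

Next, walk up to the transition states themselves. On both paths the reacting atoms form a ring of five atoms there. By bond order is meant the Wiberg bond order in the IAO basis, by charge the IAO charge, at B3LYP-D3(BJ)/def2-SVP. How far have the new bonds come? N3-C4 has covered 28% of the way to its product bond order at the transition state of the substituted carbon at substituted nitrogen path, and N9-C6 has covered 38% of the way to its product bond order. On the other path, N3-C6 has covered 33% of the way to its product bond order at the transition state of the substituted carbon at terminal nitrogen path, and N9-C4 has covered 35% of the way to its product bond order. The transition state is early in both paths.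

Now set the two transition states side by side, one atom at a time. The charge on N3 at the transition state of the substituted carbon at substituted nitrogen path, -0.20 e, is more negative than that at the transition state of the substituted carbon at terminal nitrogen path, -0.17 e. At the terminal nitrogen, the charge on N9 at the transition state of the substituted carbon at terminal nitrogen path, -0.16 e, and that at the transition state of the substituted carbon at substituted nitrogen path, -0.14 e, are about the same. The alkene carbons show C4 with a charge of 0.08 e at the transition state of the substituted carbon at substituted nitrogen path and C6 with a charge of -0.30 e. On the other path they show C4 with a charge of 0.02 e at the transition state of the substituted carbon at terminal nitrogen path and C6 with a charge of -0.25 e.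

Look past the saddle points to the two rings as well: the reaction energy in electronic energy between the separate, relaxed molecules of the two sides at ωB97M-V/def2-TZVP//B3LYP-D3(BJ)/def2-SVP in the gas phase on the substituted carbon at terminal nitrogen path, -35.4 kcal/mol, is lower than that on the substituted carbon at substituted nitrogen path, -31.9 kcal/mol. One more comparison of barriers remains for you to weigh. The barrier in electronic energy above the separated molecules at B3LYP-D3(BJ)/def2-SVP in the gas phase on the substituted carbon at terminal nitrogen path, 14.6 kcal/mol, is higher than that on the substituted carbon at substituted nitrogen path, 12.6 kcal/mol.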